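What happens to the atoms in this step, and how high is its barrier?

Start with the groups on the two atoms that must meet in `C/[N:9]=[C:1](\C1CC1)[N-:4][N+:2]#[C:6]c1cccc([N+](=O)[O-])c1>>C[n:9]1[c:1](C2CC2)[n:4][n:2][c:6]1-c1cccc([N+](=O)[O-])c1`: C6 carries a phenyl ring with a nitro group meta to the point of attachment, and N9 carries a methyl group. The step drawn here, read from left to right, is a ring closure of an N-imidoyl nitrile imine to a 4H-1,2,4-triazole.

Now read along the reactant from the methyl end. N9 is joined by a double bond to C1, and C1 bears a cyclopropyl group. C1 is joined by a single bond to N4, which carries the formal negative charge. N4 is joined by a single bond to N2, which carries the formal positive charge, and N2 is joined by a triple bond to C6. The five atoms N9, C1, N4, N2 and C6 make an open chain, with N9 at one end and C6 at the other.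

One bond forms: C6-N9, between the two ends of that chain. C6-N2, a triple bond in the reactant, drops to a double bond. N4-C1 rises to a double bond, and C1-N9 drops to a single bond. The product has a new five-membered ring of N9, C1, N4, N2 and C6, and the formal charges on N2 and N4 are gone. N9 now bears the methyl group and ring bonds to C1 and C6, while C6 now bears the nitrophenyl ring and ring bonds to N9 and N2.

In the steps of this class one molecule passes through the saddle point; either barrier is a height above the reactant at its lowest located minimum; energies, harmonic frequencies and geometries are from B3LYP-D3(BJ)/def2-SVP, the gas ideal, 1 atm, 298.15 K. Zero-point energy, thermal enthalpy and entropy all change on the way up; the first two changes, and minus the temperature times the third, make the electronic barrier a free energy of activation. This step's barrier is 3.8 kcal/mol in electronic energy and 4.6 kcal/mol in free energy: a correction of +0.8 kcal/mol. The entropy term alone comes to +1.7 kcal/mol: a single molecule keeps its translation and nearly all its rotation on the way to the saddle point. Counted over 65 of the class's steps, the correction has a median of +0.6 kcal/mol; the middle four fifths reach from 0.0 kcal/mol to +1.2 kcal/mol; the step told here lies inside that range. For a further step of the class: its electronic barrier plus 0.6 kcal/mol, margin 0.6 kcal/mol: enough in at least four of five counted steps. This step's own sum, 4.4 kcal/mol, misses the computed 4.6 kcal/mol by 0.2 kcal/mol: inside the margin.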